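Two bonds have to be made in `CC/[C:4](C)=[S+:1]/[O-:6].N#C[C:9]#[C:7]C#N>>CC[C@@:4]1(C)[S:1][O:6][C:7](C#N)=[C:9]1C#N`: C4-C9 and O6-C7. Nothing has to come apart in full. Three other bonds at the reacting atoms remain as links between the same atoms: C4-S1 drops to a single bond, C9-C7 drops from a triple to a double bond, and S1-O6 is drawn single on both sides.

What does each partner bring? In `CC/[C:4](C)=[S+:1]/[O-:6]`, C4 carries a methyl group and an ethyl group and is double-bonded to S1, and S1 carries O6. As drawn, S1 bears a formal plus charge and O6 a formal minus charge. The chain C4, S1, O6 therefore offers two ends, C4 and O6. In `N#C[C:9]#[C:7]C#N`, the triple bond C9-C7 has one cyano group on each of its carbons, and these two carbons offer the other two ends.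

Which end meets which? C4 joins C9, and O6 joins C7. Each of C9 and C7 carries one cyano group, so the other pairing gives the same connectivity.

What does each atom gain or give up? C4 goes from three neighbours to four: methyl, ethyl, S1 and C9. C9 and C7 each go from two neighbours to three. O6 goes from one neighbour to two. S1 keeps its two neighbours, C4 and O6, and the formal charges on S1 and O6 are gone.

What stands at the end? In `CC[C@@:4]1(C)[S:1][O:6][C:7](C#N)=[C:9]1C#N`, a ring of five atoms runs C4, S1, O6, C7, C9 and back to C4. The double bond of the ring lies between C7 and C9, and each of these carbons keeps its cyano group outside the ring. C4 now bears four different groups, which makes it a stereocentre.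

How is the step built? C4-C9 and O6-C7 form in the same step, and at the saddle point the reacting atoms form a ring of five atoms.

How high is that saddle point?

Energies are electronic, at B3LYP-D3(BJ)/def2-SVP; the barrier is counted from the complex of the two partners; each number in a solvent rests on single points at the gas-phase geometries and is set against the gas phase; 0.5 kcal/mol or less counts as about the same. The calculation finds a barrier of 16.0 kcal/mol in the gas phase for this step. Acetonitrile lowers the barrier by 1.5 kcal/mol in the conductor-like model and lowers it by 1.9 kcal/mol in SMD. Toluene lowers the barrier by 0.8 kcal/mol in the conductor-like model and lowers it by 0.9 kcal/mol in SMD. In the conductor-like model the barrier comes out 0.7 kcal/mol lower in acetonitrile than in toluene.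

Where does the charge sit along the way?

The charges are IAO charges. The labelled atoms are C4, S1 and O6 of the first partner and C9 and C7 of the second: C4-C9 and O6-C7 form, C4-S1 drops to a single bond, C9-C7 drops to a double bond, and S1-O6 links S1 to O6 on both sides. The labelled atoms bear 0.34 e less charge, whatever its sign, at the transition state than at the reactant end of the path. Of every 100 steps computed alike whose labelled atoms bear over 0.10 e less charge, signs aside, at the transition state, acetonitrile in the conductor-like model lowers the barrier in 31, leaves it about the same in 37 and raises it in 32: this step is one of the 31 with the lower barrier; in SMD acetonitrile lowers this step's barrier.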